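Take the bonds that have to be made and broken in `CC(=O)[CH:8]=[N+:3]=[N-:2].CN(C)[C:5]#[N:7]>>CC(=O)[C@@H:8]1[N:3]=[N:2][N:7]=[C:5]1N(C)C`: C8-C5 forms, N2-N7 forms, and no bond between the labelled atoms is lost altogether. As drawn, from left to right, this step is a 1,3-dipolar cycloaddition of a diazo compound to a nitrile.

What is each molecule? Follow the diazo compound, `CC(=O)[CH:8]=[N+:3]=[N-:2]`, and you pass three reacting atoms: C8, N3 and N2. C8 carries one hydrogen and an acetyl group, and a double bond joins it to N3. N3 bears the formal plus charge, and N2, at the end of the chain, bears the formal minus charge. Now turn to the nitrile, `CN(C)[C:5]#[N:7]`, where you find two reacting atoms, C5 and N7, joined by a triple bond. C5 carries a dimethylamino group, and N7 carries nothing further.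

Which end meets which? Carbon meets carbon, C8 with C5, and nitrogen meets nitrogen, N2 with N7. And what has to give way? C8-N3 drops to a single bond. C5-N7 drops to a double bond. At the saddle point the reacting atoms form a ring of five atoms, and the acetyl group's carbonyl there is s-trans to the C8-N3 bond.

What do you find new in the product, `CC(=O)[C@@H:8]1[N:3]=[N:2][N:7]=[C:5]1N(C)C`? It holds a ring of five atoms, C8, N3, N2, N7 and C5, with no formal charge left on it. C8 is now a stereocentre bearing its hydrogen, its acetyl group, N3 and C5, and C5 keeps the dimethylamino group beside its double bond to N7.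

Electronic energies in the gas phase, barriers from the separated molecules; both levels on geometries from B3LYP-D3(BJ)/def2-SVP. Between B3LYP-D3(BJ)/def2-SVP and B3LYP-D3(BJ)/def2-TZVP this step's barrier moves by +3.9 kcal/mol: from 19.9 kcal/mol to 23.8 kcal/mol. Over 44 steps of the class, computed alike, that change has a median of +3.0 kcal/mol; its middle eight tenths run from +2.3 kcal/mol to +5.6 kcal/mol: this step lies inside that span. Add the class's median to a barrier at B3LYP-D3(BJ)/def2-SVP: in eight of ten or more of these steps the sum lay within 2.6 kcal/mol of the barrier at B3LYP-D3(BJ)/def2-TZVP; on a next step of the class allow for as much. This step's own sum, 22.9 kcal/mol, misses its barrier at B3LYP-D3(BJ)/def2-TZVP by 0.9 kcal/mol: within the allowance; without the median added the miss is 3.9 kcal/mol; this step is one of the 44 steps counted.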